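Which bonds have to be made and broken, between which labelled atoms, in `C[N+:9](=[CH2:5])[N-:8]C(=O)C(F)(F)F.c1cc([C:1]#[CH:4])ccn1>>C[N:9]1[CH2:5][CH:4]=[C:1](c2ccncc2)[N:8]1C(=O)C(F)(F)F`?

As drawn, from left to right, this step is a 1,3-dipolar cycloaddition of an azomethine imine to an alkyne.

Two bonds form, C5-C4 and N8-C1, and no bonded pair of atoms comes apart. C5-N9, the double bond of the azomethine imine, drops to a single bond. C4-C1, the triple bond of the alkyne, is a double bond on the product side.

On the left stand two molecules. The azomethine imine `[CH2:5]=[N+:9](C)[N-:8]C(=O)C(F)(F)F` is a chain of three atoms, C5, N9 and N8, with a formal positive charge on N9 and a formal negative charge on N8. C5 is a methylene end, N9 bears a methyl group, and N8 bears a trifluoroacetyl group. The alkyne `[CH:4]#[C:1]c1ccncc1` is a pyridine ring with an ethynyl group on the carbon opposite the ring nitrogen. C1 is the alkyne carbon attached to that ring, and C4 is the terminal alkyne carbon, which bears one hydrogen.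

On the right stands one molecule, `C[N:9]1[CH2:5][CH:4]=[C:1](c2ccncc2)[N:8]1C(=O)C(F)(F)F`, with a five-membered ring of N9, C5, C4, C1 and N8. The two ends of the chain, C5 and N8, are ring atoms here, and the two alkyne carbons lie between them. This product carries no formal charge.

The class is one in which two molecules become one; each reaction energy is the difference between the separate, relaxed molecules of the two sides: what the product side has, less what the reactant side has; geometries, harmonic frequencies and energies are all computed at B3LYP-D3(BJ)/def2-SVP in the gas phase; each species counts as an ideal gas at 1 atm, 298.15 K. The electronic reaction energy of this step, -59.8 kcal/mol, becomes -41.3 kcal/mol in free energy: the correction amounts to +18.5 kcal/mol. By itself the entropy term is +15.4 kcal/mol: of two molecules' translation and rotation only one molecule's is left in the product; zero-point energy and thermal enthalpy make up the other +3.1 kcal/mol of the correction. Over all 22,021 computed steps in which two molecules become one, whatever their class, none larger than 28 non-hydrogen atoms, around a median of +18.1 kcal/mol, four in five of the corrections lie from +16.1 kcal/mol to +19.7 kcal/mol; for a similar step of a class not counted here: add 18.1 kcal/mol to its electronic reaction energy; margin 2.0 kcal/mol. That margin comes from the classes counted, most of them cycloadditions, and does not hold for every class: many steps that join two molecules add only about 15 kcal/mol. +18.1 kcal/mol is the median correction of 137 counted steps of this one class; four in five of them lie from +16.6 kcal/mol to +19.4 kcal/mol; this step lies inside that range. To estimate the reaction energy in free energy of a further step of this class, add 18.1 kcal/mol to its electronic reaction energy and allow 1.5 kcal/mol, as far as that range reaches from the median; the margins told here describe the correction's spread, not the reaction energy's accuracy. On this step, by the count of molecules alone, -59.8 kcal/mol plus 18.1 kcal/mol gives -41.7 kcal/mol, 0.4 kcal/mol from the computed -41.3 kcal/mol: inside the count's margin of 2.0 kcal/mol. By the class's median, -59.8 kcal/mol plus 18.1 kcal/mol, the estimate for this step is -41.7 kcal/mol: a gap of 0.4 kcal/mol to the computed -41.3 kcal/mol, inside the class's margin of 1.5 kcal/mol; of the two rules neither lands nearer.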